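`C=[CH:4][C:2](=[O:1])[C:3](O)=[C:6](N)N`

Student: If I quote a barrier for this vinyl shift, how much does the number depend on the level I name with it?

Tutor: Let us begin with the bonds. C6-C4 forms and C2-C4 breaks, both in the same step. Look at the labelled reactant, `C=[CH:4][C:2](=[O:1])[C:3](O)=[C:6](N)N`. C4 is the inner carbon of the vinyl group, and it is attached to the carbonyl carbon C2, which carries O1. C2 is joined to C3, the carbon that bears the hydroxyl group, and C3 is doubly bonded to C6, the carbon with the two amino groups. The vinyl group leaves C2 and arrives at C6, two positions along the chain. In the labelled product, `C=[CH:4][C:6](N)(N)[C:3](O)=[C:2]=[O:1]`, C6 holds four single bonds: to C4, to C3 and to the two nitrogen atoms. C3-C6 drops to a single bond, and C3-C2 rises to a double bond. C2 keeps its double bond to O1, so C3, C2 and O1 now stand in a row of two adjoining double bonds. At the saddle point the reacting atoms form a ring of four atoms.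

The saddle point and the minima on both sides of it were optimised at B3LYP-D3(BJ)/def2-SVP. The other levels are single points on those same structures. Two questions are open. By how much does the barrier move when we leave the level of the geometries for each of the others? And how high is the barrier in each case?

Before any energy, the convention: barriers are counted from the minimum at the reactant end of the path; unless something else is named they are given in electronic energy, in the gas phase, at B3LYP-D3(BJ)/def2-SVP.

The shifts come ahead of the barriers, and we take the levels one by one. To start with, the dispersion term is left out and the basis set is kept: going from B3LYP-D3(BJ)/def2-SVP to B3LYP/def2-SVP//B3LYP-D3(BJ)/def2-SVP, in electronic energy in the gas phase, moves the barrier, counted from the minimum at the reactant end of the path, by 0.5 kcal/mol, which counts as about the same. Next we change to another level with another basis set: going from B3LYP-D3(BJ)/def2-SVP to M06-2X/def2-TZVP//B3LYP-D3(BJ)/def2-SVP, in electronic energy in the gas phase, raises the barrier, counted from the minimum at the reactant end of the path, by 1.5 kcal/mol. For the remaining level, going from B3LYP-D3(BJ)/def2-SVP to ωB97M-V/def2-TZVP//B3LYP-D3(BJ)/def2-SVP, in electronic energy in the gas phase, moves the barrier, counted from the minimum at the reactant end of the path, by 0.4 kcal/mol, which counts as about the same.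

Now the heights themselves, so that you can see what you are quoting each time: with the saddle point and the minima on both sides kept as optimised at B3LYP-D3(BJ)/def2-SVP, the barrier in electronic energy above the minimum at the reactant end of the path in the gas phase comes to 71.6 kcal/mol at B3LYP-D3(BJ)/def2-SVP, 72.1 kcal/mol at B3LYP/def2-SVP, 73.2 kcal/mol at M06-2X/def2-TZVP and 72.1 kcal/mol at ωB97M-V/def2-TZVP.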